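Each of the two reacting molecules carries a single substituent, and in each it sits on the carbon that is not bonded to oxygen. In `CC[CH:8]=[C:6]=O`, ethylketene, C8 bears an ethyl group and one hydrogen and is doubly bonded to C6, which is doubly bonded in turn to its oxygen. In `O=[C:1]=[CH:3]F`, fluoroketene, the arrangement is the same: C3 bears a fluorine atom and one hydrogen and is doubly bonded to C1, which is doubly bonded to its oxygen. C6 and C1 carry no group beyond that oxygen. The ethyl group is attached to C8 through its methylene carbon, and its methyl end is one atom removed from C8.

The two molecules join through their carbon-carbon double bonds. The bond C8-C1 forms between the ethyl-bearing carbon of ethylketene and the oxygen-bearing carbon of fluoroketene, the bond C6-C3 forms between the oxygen-bearing carbon of ethylketene and the fluorine-bearing carbon of fluoroketene, and in the same step C8-C6 and C3-C1 each drop to a single bond. No atom is lost, and both carbon-oxygen double bonds remain in the drawn product.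

The product `CC[C@H]1C(=O)[C@H](F)C1=O` is a four-membered ring made of carbon alone. In the labelled structure `CC[C@H:8]1[C:6](=O)[C@H:3](F)[C:1]1=O`, the atoms run around the ring as C8, C6, C3, C1 and back to C8. The two ketone groups stand at C6 and C1, which are not bonded to each other. The ethyl group stays on C8 and the fluorine on C3, and each of these two carbons keeps its hydrogen. Each substituted ring carbon thus lies between the two ketone carbons. The product is drawn with a defined configuration at both C8 and C3.

This reaction's class has a card, which rests on 40 reactions of our own computing; each is, as drawn, a [2+2] cycloaddition of two ketenes to a cyclobutane-1,3-dione, and has a path that joins its two ends; all of them pair two ketenes with at most one group each. Energies are electronic energies at ωB97M-V/def2-TZVP//B3LYP-D3(BJ)/def2-SVP in the gas phase; a barrier counts from the separated molecules. On the card the middle eight tenths of the barriers run from 8.6 kcal/mol to 20.6 kcal/mol, around a median of 16.1 kcal/mol. The card's test on itself: each member is left out in turn and given the median of the others; the mean absolute error is 4.3 kcal/mol, and 25% of the estimates lie within two kcal/mol. The card's estimate for this reaction, made without it, comes to 16.5 kcal/mol. Calculated, the barrier is 7.3 kcal/mol. Among the card's barriers this one lies under the lower end of the span that holds eight of ten. The estimate missed by 9.2 kcal/mol, too high; that is larger than the card's mean error of 4.3 kcal/mol. At the saddle point, C8-C1 measures 1.70 Å to 1.91 Å in eight of ten of the card's reactions, 1.75 Å by the card's estimate and 1.82 Å in the calculation; C6-C3 measures 2.57 Å to 2.84 Å in eight of ten of the card's reactions, 2.70 Å by the card's estimate and 2.78 Å in the calculation. By how far its bonds have changed, this is an early transition state.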